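`C1COC([C:1](C2OCCO2)=[O+:6][O-:8])O1.[OH2:4]>>C1COC([C:1](C2OCCO2)([O:6][OH:8])[OH:4])O1`

`Fc1cccc([C:1](c2cccc(F)c2)=[O+:6][O-:8])c1.[OH2:4]>>Fc1cccc([C:1](c2cccc(F)c2)([O:6][OH:8])[OH:4])c1`

The pair shown is made of two reactions of a single class: from left to right as drawn, an addition of the O-H bond of a single water or alcohol molecule across a carbonyl oxide, computed in the gas phase each time.

Both reactions have one water molecule on the left-hand side, with H4 on O4, and beside it a carbonyl oxide in which C1 is double-bonded to O6, with a formal plus charge on O6 and a formal minus charge on the terminal O8. On the right-hand side of each stands one uncharged molecule, in which C1 bears a hydroxyl group through O4 and also bears O6, which is bonded to O8, and O8 ends in H4.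

Two bonds form, and the right-hand side has them where the left-hand side has none: C1-O4 and O8-H4. One bond breaks: O4-H4 is gone from the water molecule. C1-O6 drops to a single bond, and the formal charges on O6 and O8 are gone.

The group that is changed is the pair of substituents on C1. The 1,3-dioxolan-2-yl member has two five-membered rings there, each holding two oxygen atoms and joined to C1 through the ring carbon between those oxygens. The 3-fluorophenyl member has two benzene rings there, each with a fluorine atom meta to the ring carbon joined to C1. On both sides of both reactions, these groups stand directly on C1, an atom whose bonds change.

Reactants and products keep their gas-phase structures, and the solvent model is applied to these in a single-point calculation; the level B3LYP-D3(BJ)/def2-SVP and electronic energy are common to the four reaction energies; two reaction energies within 1.0 kcal/mol of each other are too close to call; otherwise the more negative one is named as the lower; a reaction energy is, for both members, the difference between the separate, relaxed molecules of the two sides, left-hand side subtracted from right-hand side.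

For the reaction energy in the gas phase the calculation returns -56.8 kcal/mol for the 1,3-dioxolan-2-yl member and -41.6 kcal/mol for the 3-fluorophenyl member: a difference of 15.2 kcal/mol, and the 1,3-dioxolan-2-yl member lies lower.

In a conductor-like polarizable continuum model of toluene, -52.4 kcal/mol is computed as the reaction energy of the 1,3-dioxolan-2-yl member, -38.6 kcal/mol as that of the 3-fluorophenyl member: the 1,3-dioxolan-2-yl member is lower in reaction energy by 13.8 kcal/mol.

On paper, the 3-fluorophenyl member's reaction forwards and the 1,3-dioxolan-2-yl member's backwards add up to an exchange, whose energy is the 3-fluorophenyl member's reaction energy less the 1,3-dioxolan-2-yl member's.

As the medium changes, the 1,3-dioxolan-2-yl member's reaction energy shifts by +4.4 kcal/mol, the 3-fluorophenyl member's by +3.0 kcal/mol; the difference between the two changes by 1.4 kcal/mol, from +15.2 kcal/mol to +13.8 kcal/mol.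

From 95 reactions of this class 132 pairs were formed and counted: signs aside, the median is 3.6 kcal/mol for a reaction energy's shift and 0.3 kcal/mol for a difference's change, and 0.7 kcal/mol bounds the change in eight pairs out of ten; of 87 pairs with a lower member in the gas phase, that member is still the lower in the conductor-like model of toluene in 81, the other one in none, and the call is too close in 6; that count includes this pair.

Looking ahead to the next pair of this class, the difference in the gas phase serves as the estimate in the conductor-like model of toluene, to within 0.7 kcal/mol eight times out of ten; of the 87 ranked pairs the ranking survives in 81; the 0.3 kcal/mol of a difference compares with 3.6 kcal/mol for a reaction energy on its own: at least double; the counts compare one setting with the other and give no verdict on the continuum model.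

Held against that rule, this pair's difference changes by 1.4 kcal/mol, outside the rule's 0.7 kcal/mol; and the 1,3-dioxolan-2-yl member keeps the lower reaction energy from the gas phase to the conductor-like model of toluene.

How often such an estimate holds was counted on some computed cases of the class; for further cases it may hold less often.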